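Consider the groups around the reacting atoms in `[CH:5](COc1cnc(NC(=O)COc2ccccc2C(C)(C)C)c[c:9]1)=[CH2:3]>>n1cc2[c:9]([CH2:3][CH:5]CO2)cc1NC(=O)COc1c(cccc1)C(C)(C)C`. On the left, C9 is a carbon of the pyridine ring and carries the unpaired electron, and one of its ring neighbours bears the allyloxy oxygen. That oxygen is joined to a methylene group, which in turn is joined to C5, the inner alkene carbon, while C3 is the terminal methylene of the same alkene. The amide nitrogen stands on the ring carbon next but one to C9, and the acyl part of the amide holds a phenoxy group with a tert-butyl substituent.

The drawing shows a closure of a six-membered ring by an aryl radical onto an allyl group. One bond forms, C3-C9, and as drawn no bond breaks. C3-C5 falls to a single bond, and in the product the unpaired electron sits on C5.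

What separates C3 and C9 in the transition state, and what length does C3-C5 have there? The optimised reactant has C3-C5 at 1.32 Å at the path's start. The saddle point shows C3-C9 at 2.32 Å at the saddle and a C3-C5 distance of 1.35 Å at the transition state. The product has C3-C9 of length 1.51 Å at the path's end and a C3-C5 distance of 1.48 Å at the product end.

All energies below share the setting: gas-phase free energy (298 K and 1 atm, low modes after Grimme), with barriers counted from the minimum on the reactant side. Both energies and geometries were produced by a neural network potential named OrbMol v2. How high is the barrier to this ring closure? The computation returns a barrier of 6.2 kcal/mol. And how does the product compare in energy with the reactant? The step comes out with a reaction energy of -37.8 kcal/mol between the two end minima. One starting conformer lies behind the barrier. The potential approximates ωB97M-V in def2-TZVPD.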